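`C/[CH:1]=[CH:3]/[CH2:4][CH2:7]/[CH:5]=[CH:9]/c1ccccc1>>C[C@H:1]([CH:3]=[CH2:4])[C@H:9](c1ccccc1)[CH:5]=[CH2:7]`

`CO/[CH:9]=[CH:5]/[CH2:7][CH2:4]/[CH:3]=[CH:1]/C>>CO[C@H:9]([C@@H:1](C)[CH:3]=[CH2:4])[CH:5]=[CH2:7]`

As drawn, from left to right, either reaction is a Cope rearrangement.

What stays the same in both reactions is the reacting framework: six carbons in a row, running C1, C3, C4, C7, C5, C9, with a double bond C1-C3 at one end, a double bond C5-C9 at the other, and two methylene carbons, C4 and C7, between them. C1 carries a methyl group in both molecules. In the same step, a new bond C1-C9 forms between the two outer carbons of the row, and the C4-C7 bond between the methylene carbons breaks. C3-C4 rises to a double bond, and so does C7-C5; C1-C3 drops to a single bond, and so does C5-C9. The one group that is changed stands on C9: the phenyl member has a phenyl ring there, attached through a ring carbon, and the methoxy member has a methoxy group, attached through its oxygen. The changed group therefore sits directly on a reacting atom, one end of the bond that forms. In each product, C1 bears the methyl group and a vinyl group made of C3 and C4, and C9 bears the changed group and a vinyl group made of C5 and C7. Both C1 and C9 are drawn as stereocentres.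

Which barrier is the lower is said only for gaps over 1.0 kcal/mol; both kinds of energy rest on the geometries computed at B3LYP-D3(BJ)/def2-SVP, and the harmonic frequencies are computed there too; the level B3LYP-D3(BJ)/def2-SVP and the gas phase apply to every barrier here; a barrier means, for both members, the height above the reactant at its lowest located minimum; for the free energies every molecule counts as an ideal gas at 1 atm and 298.15 K.

In electronic energy, the phenyl member has a barrier of 33.8 kcal/mol and the methoxy member one of 36.2 kcal/mol; the phenyl member's is the lower by 2.4 kcal/mol.

In free energy one finds a barrier of 35.0 kcal/mol for the phenyl member and of 37.0 kcal/mol for the methoxy member, a gap of 2.0 kcal/mol with the phenyl member as the lower.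

The barriers move by +1.2 kcal/mol for the phenyl member and by +0.8 kcal/mol for the methoxy member between electronic energy and free energy; the methoxy member's barrier less the phenyl member's makes a gap of +2.4 kcal/mol before the change and of +2.0 kcal/mol after, a move of 0.4 kcal/mol.

Over 254 counted pairs, made of 197 reactions of this class, a single barrier moves by a median of 0.7 kcal/mol, the gap of a pair by a median of 0.4 kcal/mol, signs left aside; eight of ten gaps stay within 0.7 kcal/mol; of the 154 pairs whose gap is called in electronic energy, the order in free energy is the same in 143, the reverse in none and too close to call in 11; this pair is one of those counted.

When a further pair of the class is taken up, the gap in free energy is estimated as the gap in electronic energy, plus or minus 0.7 kcal/mol in eight cases of ten; against a gap's 0.4 kcal/mol, a barrier's own median move is 0.7 kcal/mol: more, but not twice as much; how true the harmonic treatment is lies outside these numbers.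

This pair's own move of the gap, 0.4 kcal/mol, lies within the 0.7 kcal/mol that covers eight cases of ten; the pair's order holds: the phenyl member has the lower barrier in electronic energy and in free energy.

How often such an estimate holds was counted on some computed cases of the class; for further cases it may hold less often.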